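`C[C:3]1=[C:1](C2CCCC2)[CH2:6][C:8](=O)[O:9][CH2:4]1>>C[C:3]([C:1](C1CCCC1)=[CH2:6])=[CH2:4].O=[C:8]=[O:9]`

`CC(=O)O[C:1]1=[C:3](C)[CH2:4][O:9][C:8](=O)[CH2:6]1>>CC(=O)O[C:1]([C:3](C)=[CH2:4])=[CH2:6].O=[C:8]=[O:9]`

One class holds both reactions shown: taken from left to right as drawn, either one is a retro-hetero-Diels-Alder loss of carbon dioxide from a 3,6-dihydro-2-pyranone to a diene.

The cyclopentyl member and the acetoxy member share the same reacting frame. On the left-hand side each has one molecule, a six-membered ring of C1, C3, C4, O9, C8 and C6, with a double bond between C1 and C3 and a carbonyl oxygen on C8. On the right-hand side each has two molecules: an open-chain diene with methylene ends at C4 and C6, and carbon dioxide, built from C8, O9 and the carbonyl oxygen. Two bonds break, C6-C8 and C4-O9, and the ring is gone. No bond joins atoms that were unbonded on the left-hand side. C6-C1 rises to a double bond. C3-C4 rises to a double bond. O9-C8 rises to a double bond. C1-C3 drops to a single bond.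

The one group that is changed is the substituent on C1: a cyclopentyl ring joined through one of its carbons in the cyclopentyl member, an acetoxy group joined through its single-bonded oxygen in the acetoxy member. On the left-hand side it sits on C1 as a ring carbon of the double bond; on the right-hand side it sits on C1 as an inner diene carbon. Either way the group stands on an atom whose bonds change, next to C6, an atom of the broken C6-C8, and C4-O9 is further off.

The same structures, those optimised in the gas phase, are used in both media; lower means further towards the negative; at 1.0 kcal/mol or less apart, two reaction energies are too close to call; both reaction energies are defined alike: the difference between the separate, relaxed molecules of the two sides, with the left-hand side subtracted; the four reaction energies are electronic energies, computed at B3LYP-D3(BJ)/def2-SVP.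

The reaction energies in the gas phase are 5.1 kcal/mol (the cyclopentyl member) and 4.3 kcal/mol (the acetoxy member); neither is named as the lower, since 0.8 kcal/mol is too close to call.

For the reaction energy in a conductor-like polarizable continuum model of acetonitrile the calculation returns 9.1 kcal/mol for the cyclopentyl member and 6.7 kcal/mol for the acetoxy member; the acetoxy member's reaction energy is the lower of the two, by 2.4 kcal/mol.

On paper, the acetoxy member's reaction forwards and the cyclopentyl member's backwards add up to an exchange, whose energy is the acetoxy member's reaction energy less the cyclopentyl member's.

The step from the gas phase to the conductor-like model of acetonitrile changes the reaction energy of the cyclopentyl member by +4.0 kcal/mol and that of the acetoxy member by +2.4 kcal/mol; the difference between the two changes by 1.6 kcal/mol, from -0.8 kcal/mol to -2.4 kcal/mol.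

Within the class (300 counted pairs from 247 reactions), by size, reaction energies shift by 3.2 kcal/mol in the median and differences change by 0.5 kcal/mol; eight in ten differences change by no more than 1.0 kcal/mol; a lower member is named in the gas phase in 215 pairs; in the conductor-like model of acetonitrile that member stays lower in 198, gives way in 1, and the call is too close in 16; this pair was itself counted.

For a pair of the class that was not counted, the difference in the gas phase is kept as the estimate in the conductor-like model of acetonitrile, with 1.0 kcal/mol either way covering eight cases out of ten; the ranking is kept in 198 of 215 ranked pairs; single reaction energies are shifted at least twice as much, 3.2 kcal/mol against 0.5 kcal/mol in the median; the 1.0 kcal/mol reflects how the differences scatter, not how accurate the continuum model is.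

The rule, applied to this pair, misses by 1.6 kcal/mol, outside the 1.0 kcal/mol allowed; the call is too close in the gas phase; in the conductor-like model of acetonitrile the lower reaction energy belongs to the acetoxy member.

How often such an estimate holds was counted on some computed cases of the class; for further cases it may hold less often.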